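Study notes on one radical addition. The forecaster saw the structures and the list of bonds that change, and saw no calculated number at all. The step as drawn is `[c:9]1(c(N)cc([cH:6][cH:5]1)-c1cc2n(n1)c(n[nH]2)-c1cc(OC)c(c(c1)OC)OC)OC.[C:8](F)(F)F>>c12n(c(-c3cc(OC)c(c(OC)c3)OC)n[nH]1)nc(c2)C1[CH:6][C@@H:5]([C:9](OC)=C(N)C=1)[C:8](F)(F)F`.

In kind, the step is an addition of a small carbon radical to a carbon of a six-membered aromatic ring.

Reading the drawing first: in the six-membered ring of the substrate, C9 bears the methoxy group, C5 and C6 each bear a hydrogen, and the amino group stands on the other ring neighbour of C9. C5-C8 forms, and no drawn bond breaks. In the product C5 is a saturated ring carbon bearing the trifluoromethyl group and a hydrogen, the ring has two drawn carbon-carbon double bonds, and C6 is drawn as the radical centre.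

The forecaster reasoned that the trifluoromethyl radical is strongly electrophilic. It expected the methoxy and amino groups to push electron density into the ring. Polar charge transfer from ring to radical should then stabilise the transition state. The unpaired spin in the adduct should sit on C6, C9 and the carbon para to C5, so the methoxy group on C9 should stabilise it directly. The forecaster judged that the new sigma bond would more than repay what the ring gives up. An exothermic addition of a reactive radical should have an early transition state, with a long forming bond and little distortion of the ring. The forecaster argued that this ring should have a smaller barrier than simple benzene. Dispersion attraction from the large pi surface should lower the electronic barrier further. The forecaster concluded with one figure for the barrier and one for C5-C8 at the transition state.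

Now the calculation. For the energies, gas-phase electronic energy is meant, counted from the separated molecules. Behind both energies and geometries stands OrbMol v2, which is a neural network potential.

How high is the step? Addition of the radical at C5 has a barrier that comes to 2.2 kcal/mol. The blind forecast of 1.0 kcal/mol for the barrier was 1.2 kcal/mol too low. Across the step as a whole stands a reaction energy that comes to -22.0 kcal/mol between the separate, relaxed molecules of the two sides. The path began from one starting conformer.

Next, the geometry, with the two ring bonds at C5 as the place to begin. They show C5-C6 at 1.39 Å at the reactant end and a C9-C5 distance of 1.38 Å at the path's reactant end. Then come a C5-C6 distance of 1.42 Å at the saddle point and a C9-C5 distance of 1.41 Å at the transition state, and then a C5-C6 distance of 1.50 Å at the path's product end and a C9-C5 distance of 1.50 Å at the product end.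

What remains is the new bond. The drawn adduct has C5-C8 at 1.54 Å at the path's end. Beside it stands a C5-C8 distance of 2.17 Å in the transition state. The guess of 2.40 Å for C5-C8 was 0.23 Å too long. The potential approximates ωB97M-V in def2-TZVPD. The energy of the separated reactants was raised by four tenths of a kcal/mol, a shift fitted to DFT on steps of this kind.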